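The reaction as drawn is `O=C1C(C)=C[C@H]2[C@H]([CH2:3]C[C@@](O)([C@H]2C1)C)C(C)C.c12c(cccc2)C(=O)[N:2]([O:6])C1=O>>[C@@H]1([CH:3]C[C@](C)([C@H]2CC(=O)C(C)=C[C@@H]12)O)C(C)C.c1cc2C([N:2]([OH:6])C(=O)c2cc1)=O`. As drawn, the step is a hydrogen atom transfer to the phthalimide N-oxyl radical. On the left stands the substrate: two fused six-membered rings that carry a ketone beside a ring double bond, a methyl group on that double bond, an isopropyl group and a tertiary alcohol. C3 is a ring methylene carbon bonded to the carbon that bears the isopropyl group, and H3 is one of its two hydrogens. The partner is the phthalimide oxyl, in which the oxygen O6 is bonded to the imide nitrogen N2, and N2 is flanked by two carbonyl groups. On the right, the former H3 is bonded to O6, and C3 bears one hydrogen as a carbon radical. C3-H3 breaks and H3-O6 forms.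

The forecaster saw the structures, the bonds that change, the method and what was asked, and no number. The forecaster reasoned that C3 was an ordinary secondary carbon. It reasoned that C3 was neither allylic nor adjacent to the carbonyl group or the hydroxyl-bearing carbon. The resulting radical should have no stabilising delocalisation and should get only limited help from its alkyl neighbours. The forecaster concluded that the carbon-hydrogen bond being broken was stronger than the oxygen-hydrogen bond formed, so the step was expected to run uphill. The two imide carbonyl groups were thought to make the oxyl electrophilic. The forecaster expected polar effects to help somewhat, with partial positive charge on the alkyl fragment. That help should keep the barrier not much above the endothermicity plus an intrinsic term. The forecaster judged that losing the zero-point energy of the carbon-hydrogen stretch would lower the free barrier slightly, while a tighter transition state would raise it slightly. A step running uphill should have a late transition state, with the hydrogen closer to O6 in relative progress.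

The zero is the complex of both partners, in gas-phase free energy (298 K, 1 atm, low modes treated after Grimme). A neural network potential named OrbMol v2 gave both geometries and energies. The potential was built to copy ωB97M-V/def2-TZVPD. A small network taught on like steps at the potential's target DFT level adjusted the electronic energies and left the geometries unchanged. This step has a 22.3 kcal/mol barrier, and the blind guess of 16.0 kcal/mol for the barrier ended up 6.3 kcal/mol too low. Between the two sides stands a reaction energy that comes to 15.5 kcal/mol, between the path's two minima, with the products still together as one complex. The imide nitrogen-oxygen bond comes next, with N2-O6 at 1.25 Å at the reactant end of the path, N2-O6 measuring 1.32 Å in the transition structure and N2-O6 measuring 1.36 Å in the path's last minimum. On the carbon side, the reactant has C3-H3 measuring 1.09 Å at the reactant end of the path and the saddle point shows C3-H3 at 1.32 Å at the transition state. The guess of 1.32 Å for C3-H3 was right to the printed digit. On the oxygen side, the product has H3-O6 of length 0.98 Å at the product end and the saddle point shows H3-O6 measuring 1.23 Å at the saddle point. The forecast of 1.20 Å for H3-O6 ended up 0.03 Å too short. The start is one located arrangement of the partners, in one conformer, which need not be the lowest. Thermal terms were taken from the uncorrected potential.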